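At the reactant end of the path stand two molecules, and as drawn, no bond joins them. The azide is `N#CC[N:8]=[N+:5]=[N-:9]`: a chain of three nitrogens, with N5 in the middle carrying the formal plus charge and N9 at the end carrying the formal minus charge. N8, at the other end of the chain, carries the cyanomethyl group. The alkyne is `CS[C:4]#[C:1]C`, with its triple bond between C4 and C1. C4 carries the methylthio group and C1 carries a methyl group, so the two ends of the triple bond differ.

Now look across to the product, `CS[c:4]1[n:8](CC#N)[n:5][n:9][c:1]1C`. It holds a five-membered ring of three nitrogens and two carbons. The labels tell which end has met which: N8, with the cyanomethyl group, is bonded to C4, with the methylthio group, and N9 is bonded to C1, with the methyl group. So two new bonds form, N8-C4 and N9-C1. N5-N9 and C4-C1 remain as bonds of the ring. The three side groups each stay on the atom that carried them in the drawn reactants.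

As drawn, from left to right, this step is a 1,3-dipolar cycloaddition of an azide to an alkyne.

Anyone planning this step has three things to ask. How high is the climb from the complex of the two partners? Where on the path does the transition state lie? And do N8-C4 and N9-C1 change together, or one after the other?

The lengths and bond orders of the two new bonds are what to follow; charges are IAO charges and bond orders are Wiberg bond orders in the IAO basis. For the energies, the level is B3LYP-D3(BJ)/def2-SVP in the gas phase and the energies are given in electronic energy, unless something else is named; a barrier is counted from the complex of the two partners.

The atoms to watch are the pair N8 and C4 and the pair N9 and C1: 3% into the stretch of the path in which the bonds change, the electronic energy at B3LYP-D3(BJ)/def2-SVP in the gas phase stands at 15.8 kcal/mol above the complex of the two partners; N8-C4 is 2.47 Å long (bond order 0.07), N9-C1 is 2.48 Å long (0.08).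

Move on to the top of the climb and look at the same two pairs again. 29% into that stretch the energy stands at 21.6 kcal/mol; N8-C4 is 2.23 Å long (bond order 0.25), N9-C1 is 2.15 Å long (0.30). The point at 29% of that stretch is not the path's end: its energy stands 88.3 kcal/mol above the minimum at the product end of the path. Next comes a reaction energy of -66.7 kcal/mol in electronic energy between the minima at the two ends of the path at B3LYP-D3(BJ)/def2-SVP in the gas phase.

How high, then, is the climb? For its height, the calculation gives a barrier in electronic energy above the complex of the two partners at B3LYP-D3(BJ)/def2-SVP in the gas phase that comes to 21.6 kcal/mol. Right beside it stands a barrier in electronic energy above the complex of the two partners at ωB97M-V/def2-TZVP//B3LYP-D3(BJ)/def2-SVP in the gas phase that comes to 24.9 kcal/mol.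

So where does the transition state lie? The transition state comes at 29% of the stretch of the path in which the bonds change, and judged by how far the bond changes have come, the transition state is early. How many stages does the path have? Along the path the bonds change in one stage.

Now the question of the two new bonds. N9-C1 and N8-C4 are about equally far along at the transition state. Each of them can also be followed along the whole stretch: N8-C4 is half changed at 56% of the stretch of the path in which the bonds change, and N9-C1 is half changed at 53% of that stretch.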